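The forecaster's first thought went to the alkyne in the drawn reaction, `C[C:8](C)=[S+:6][O-:5].C[C:9]#[C:2]c1ccccc1F>>C[C:8]1(C)[S:6][O:5][C:9](C)=[C:2]1c1ccccc1F`. As drawn, from left to right, this step is a 1,3-dipolar cycloaddition of a sulfine (a thiocarbonyl oxide) to an alkyne. Partner A is `C[C:8](C)=[S+:6][O-:5]`, which bears O5, S6 and C8, and partner B is `C[C:9]#[C:2]c1ccccc1F`, which bears C2 and C9.

In partner A, C8 carries two methyl groups and is doubly bonded to S6, which bears a formal positive charge and carries O5, which bears a formal negative charge. In partner B, a triple bond joins C9 and C2; C9 carries a methyl group, and C2 carries a benzene ring with a fluorine atom next to the point of attachment. Two bonds form, C8-C2 and O5-C9, and these close a five-membered ring of C8, S6, O5, C9 and C2. In that ring C8-S6 drops to a single bond, and C2-C9 is drawn as a double bond.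

The forecaster had to reach from this drawing to a barrier, to the two forming lengths and to the place of the transition state along the path. The forecaster thought that partner B was unactivated. It reasoned that the two methyl groups on C8 would add to the cost, and it expected a barrier above that of an activated dipolar addition. The forecaster judged that the ring closure would release enough energy to put the transition state at a central point of the path. The forecaster reasoned that the methyl groups on C8 and the aryl ring on C2 would keep C8-C2 the longer of the two forming bonds. It reasoned that O5-C9 would be the shorter contact, since the carbon there should offer easier access and a bond of this kind should be short by nature.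

Now to the computed saddle point, taking its geometry before any energy. How long are the two forming contacts there? The optimised structure has C8-C2 at 2.36 Å at the transition state. The forecast of 2.30 Å for C8-C2 is 0.06 Å shorter than the calculated value and counts as a hit. For the oxygen-carbon contact, the calculation has O5-C9 at 2.00 Å. The forecast of 2.15 Å for O5-C9 is 0.15 Å longer than the calculated value and counts as a hit. In the finished ring the same two bonds stand as C8-C2 at 1.53 Å at the product end of the path and O5-C9 at 1.36 Å.

Lengths are one measure of how far the closure has come, and bond orders are another. The bond orders are of Wiberg's kind, in the IAO basis and the charges are IAO charges, at B3LYP-D3(BJ)/def2-SVP. The forming contacts appear as C8-C2 with a bond order of 0.28 at the transition state and O5-C9 with a bond order of 0.37. Inside the two partners, the same structure has C8-S6 with a bond order of 1.31, C2-C9 with a bond order of 2.33 and S6-O5 with a bond order of 1.10. Measured by bond order, C8-C2 has covered 29% of the way to its product bond order, and O5-C9 has covered 34% of the way to its product bond order. The two forming bonds have made 31% of their change in bond order on average, and the computed structure has a synchronicity of 0.92 at the transition state. The blind forecast that the transition state would be central does not hold: the transition state is early. The path has a single stage.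

How does the charge on the reacting atoms move on the way to the saddle point? At the oxygen end of partner A, the path starts from O5 with a charge of -0.81 e at the reactant end of the path and reaches O5 with a charge of -0.69 e at the transition state. At the carbon end of the same partner, it starts from C8 with a charge of -0.18 e at the reactant end of the path and reaches C8 with a charge of -0.08 e at the transition state. On the alkyne, the path opens with C2 with a charge of -0.10 e at the reactant end of the path and arrives at C2 with a charge of -0.13 e at the transition state. Its methyl-bearing carbon goes from C9 with a charge of 0.01 e at the reactant end of the path to C9 with a charge of 0.09 e at the transition state. Over each whole partner, the calculation has a net charge of 0.01 e on partner A at the transition state and a net charge of -0.01 e on partner B at the transition state.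

The energies of the step remain. Here energies are given in electronic energy at ωB97M-V/def2-TZVP//B3LYP-D3(BJ)/def2-SVP in the gas phase, unless something else is named, and a barrier is counted from the complex of the two partners. The frontier orbitals of partner A are the HOMO of partner A at -6.4 eV at B3LYP-D3(BJ)/def2-SVP and the LUMO of partner A at -1.8 eV at B3LYP-D3(BJ)/def2-SVP. Those of partner B are the HOMO of partner B at -6.3 eV at B3LYP-D3(BJ)/def2-SVP and the LUMO of partner B at -1.1 eV at B3LYP-D3(BJ)/def2-SVP. The gap from the HOMO of partner A to the LUMO of partner B at B3LYP-D3(BJ)/def2-SVP, 5.3 eV, is larger than the gap from the HOMO of partner B to the LUMO of partner A at B3LYP-D3(BJ)/def2-SVP, 4.5 eV. Between the two ends of the path, the computed step has a -39.2 kcal/mol reaction energy in electronic energy between the minima at the two ends of the path at ωB97M-V/def2-TZVP//B3LYP-D3(BJ)/def2-SVP in the gas phase.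

What does the change of shape cost each partner on the way to the saddle point? The electronic distortion energy of partner A at B3LYP-D3(BJ)/def2-SVP in the gas phase, 15.2 kcal/mol, is larger than that of partner B, 13.6 kcal/mol. The 15.2 kcal/mol of electronic energy to distort partner A, the 13.6 kcal/mol of electronic energy to distort partner B and the electronic interaction energy of -16.8 kcal/mol between them add up to the barrier of 12.0 kcal/mol in electronic energy above the separated molecules at B3LYP-D3(BJ)/def2-SVP in the gas phase. For the climb itself, the calculation arrives at a 31.0 kcal/mol barrier in electronic energy above the complex of the two partners at ωB97M-V/def2-TZVP//B3LYP-D3(BJ)/def2-SVP in the gas phase. The blind forecast of 24.0 kcal/mol for the barrier in electronic energy above the complex of the two partners at ωB97M-V/def2-TZVP//B3LYP-D3(BJ)/def2-SVP in the gas phase lies 7.0 kcal/mol under the calculated value.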